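Which bonds have to be made and broken in `C[C:6]1=[CH:1][C@@H:8]([Si:9](C)(C)C)[CH:5]=[CH:3]1>>C[C:6]1=[CH:3][C@H:5]([Si:9](C)(C)C)[CH:8]=[CH:1]1`? The step drawn here, read from left to right, is a [1,5]-sigmatropic shift of a silyl group around a cyclopentadiene ring. Si9-C5 has to form and Si9-C8 has to break. What are you looking at on the left? The reactant has a ring of five carbon atoms, C6, C1, C8, C5 and C3 in that order around it. Two double bonds stand in that ring, C6-C1 and C5-C3, and C3-C6 joins them as a single bond. C8 is the one saturated ring carbon: it bears a hydrogen and the silicon Si9, and Si9 bears three methyl groups. C6 bears a methyl group of its own, and C1, C5 and C3 each bear one hydrogen. Which atom receives the silicon? It is C5, a ring neighbour of C8. And what happens to the double bonds? C8-C1 rises to a double bond and C3-C6 rises to a double bond, while C5-C3 drops to a single bond and C6-C1 drops to a single bond. Every hydrogen and every methyl group stays on the atom that bore it. In the product C5 is the saturated ring carbon, bearing a hydrogen and the trimethylsilyl group, and C8 bears one hydrogen alone. Now take the labels away and compare the two drawings. The connectivity is the same on both sides, with the silicon-bearing carbon two ring bonds from the methyl-bearing carbon. The single stereocentre is drawn with opposite sense on the two sides, so the product is the mirror image of the reactant. Gas phase, electronic energies, barriers from the reactant at its lowest located minimum; the geometries come from B3LYP-D3(BJ)/def2-SVP. Between M06-2X/def2-TZVP and ωB97M-V/def2-TZVP this step's barrier moves by +1.2 kcal/mol: from 13.3 kcal/mol to 14.5 kcal/mol. Of its class 212 steps are computed alike: for them that move has a median of +1.0 kcal/mol, and eight of ten lie between +0.7 kcal/mol and +1.1 kcal/mol: this step lies over the upper end of that span. For a next step of this class computed alike: add the class's median to the barrier at M06-2X/def2-TZVP and allow for 0.3 kcal/mol: so near the sum came to the barrier at ωB97M-V/def2-TZVP in eight of ten or more of these steps. For this step too the sum came within the allowance: 14.3 kcal/mol, 0.2 kcal/mol from its barrier at ωB97M-V/def2-TZVP.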